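Which bonds have to be made and broken in `C=[C:6]=[C:5](C)[N:7](C)[C:4](N)=O>>C=[C:6]([C:4](N)=O)/[C:5](C)=[N:7]/C`? C4-C6 has to form and C4-N7 has to break. The steps of its class are taken from two public data sets and computed anew: those in which the same pattern of bonds between the same elements forms, breaks and changes in order.

Start on the left of the arrow. What are you looking at? The reactant is a urea with an allene on one of its nitrogens. Read the allene as a chain of three carbons: a methylene end, then C6 in the middle, then C5, with a double bond on either side of C6. C5 carries a methyl group and is bonded to N7. N7 is the substituted nitrogen of the urea, and its three neighbours are C5, C4 and a methyl group. C4 is the carbonyl carbon, and beside its oxygen and N7 it holds an amino group.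

So which unit changes partners? It is C4 with its oxygen and its amino group, a carbamoyl group, which leaves N7 and takes up a place on C6. What else has to change? C5-N7 rises to a double bond, and C5-C6 drops to a single bond. The double bond from C6 to the methylene end stays as drawn, and so do both methyl groups. What do the reacting atoms do at the saddle point? There C4, C6, C5 and N7 form a ring of four atoms. And what is new in the product? It is an open chain with an amide on C6, which now bears the carbamoyl group, and an imine between C5 and N7.

Both barriers are electronic energies in the gas phase, counted from the minimum at the reactant end of the path, on geometries from B3LYP-D3(BJ)/def2-SVP. From M06-2X/def2-TZVP to ωB97M-V/def2-TZVP this step's barrier goes from 52.3 kcal/mol to 50.2 kcal/mol: by -2.1 kcal/mol. Over 196 steps of the class, computed alike, that change has a median of -1.6 kcal/mol; its middle eight tenths run from -2.2 kcal/mol to 0.0 kcal/mol: this step lies inside that span. What to allow for on a next step of this class computed alike: 1.6 kcal/mol around the barrier at M06-2X/def2-TZVP with the class's median added, as in eight of ten or more of these steps. This step's own sum, 50.7 kcal/mol, misses its barrier at ωB97M-V/def2-TZVP by 0.5 kcal/mol: within the allowance; with nothing added the two barriers lie 2.1 kcal/mol apart; this step is itself among the 196 steps counted.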